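`CC(C)(C)c1cccc[c:9]1[O:4][C:3](C)=[S:1]>>CC(C)(C)c1cccc[c:9]1[S:1][C:3](C)=[O:4]`

`C[C:3](=[S:1])[O:4][c:9]1ccccc1Oc1ccccc1>>C[C:3]([S:1][c:9]1ccccc1Oc1ccccc1)=[O:4]`

Taken from left to right as drawn, each of the two reactions is a 1,3 shift of an aryl group from oxygen to sulfur in O-aryl thiono compounds.

The tert-butyl member and the phenoxy member start from one shared core. On the left-hand side of each, a benzene ring carries O4 on its carbon C9, O4 is tied to C3, and C3 bears a methyl group and a double bond to S1. On the right-hand side of each stands the isomer: C9 is tied to S1, S1 is tied to C3, and C3 bears the methyl group and a double bond to O4.

Reading across the arrow, the new bond is C9-S1, which forms, and the bond that is gone is C9-O4, which breaks. C3-S1 drops to a single bond, and O4-C3 rises to a double bond. This is the same for both members.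

One group is changed. In the tert-butyl member, the ring carbon next to C9 carries a tert-butyl group. In the phenoxy member, that ring carbon carries a phenoxy group instead: an oxygen atom joined to a second benzene ring. This oxygen is a different atom from O4 and has no bond on the list of changes. On both sides of each reaction the group sits on the direct ring neighbour of C9, next to an atom whose bonds change. Its neighbour C9 holds O4 on the left-hand side and S1 on the right-hand side.

Lower means more negative or less positive, and a lower member is named only where the two differ by more than 1.0 kcal/mol; the four numbers rest on the structures optimised at B3LYP-D3(BJ)/def2-SVP, on which the harmonic frequencies are computed at the same level; the four reaction energies are computed at B3LYP-D3(BJ)/def2-SVP for the gas phase; a reaction energy is, for both members, the difference between the reactant and the product, each at its lowest located minimum, left-hand side subtracted from right-hand side; in the zero-point-corrected energy each molecule's electronic energy is raised by the zero-point energy of its harmonic vibrations.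

Taken in electronic energy, the reaction energy is -8.2 kcal/mol in the tert-butyl member's case and -11.9 kcal/mol in the phenoxy member's: a difference of 3.7 kcal/mol, and the phenoxy member lies lower.

For the reaction energy in the zero-point-corrected energy the calculation returns -9.0 kcal/mol for the tert-butyl member and -12.6 kcal/mol for the phenoxy member, so that the phenoxy member lies 3.6 kcal/mol lower.

Run the phenoxy member's reaction forwards and the tert-butyl member's backwards, on paper: the energy of that exchange is the phenoxy member's reaction energy less the tert-butyl member's.

As the kind of energy changes, the tert-butyl member's reaction energy shifts by -0.8 kcal/mol, the phenoxy member's by -0.7 kcal/mol; the difference reads -3.7 kcal/mol in electronic energy and -3.6 kcal/mol in the zero-point-corrected energy and so changes by 0.1 kcal/mol.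

For 160 counted pairs from 145 reactions of the class, by size, reaction energies shift by 0.6 kcal/mol in the median and differences change by 0.1 kcal/mol; eight in ten differences change by no more than 0.1 kcal/mol; a lower member can be named in electronic energy in 60 pairs: in the zero-point-corrected energy the same member is lower in 57, the other in none, and the call is too close in 3; the pairs counted for the class include this pair.

For a pair of the class that was not counted, the difference in the zero-point-corrected energy can be put equal to the one in electronic energy, a rule that is off by 0.1 kcal/mol or less eight times out of ten; the ranking is kept in 57 of 60 ranked pairs; one reaction energy alone shifts by 0.6 kcal/mol in the median, at least double the 0.1 kcal/mol of a difference; the counts compare one setting with the other and give no verdict on the harmonic treatment.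

Carried over unchanged, this pair's difference would be off by 0.1 kcal/mol, within the 0.1 kcal/mol allowed; the ranking is the same both times: the phenoxy member lies lower in electronic energy and in the zero-point-corrected energy.

How often such an estimate holds was counted on some computed cases of the class; for further cases it may hold less often.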